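In `CC(C)=[N+:7]([O-:4])[CH2:5]C>>CC(C)=[N:7][O:4][CH2:5]C`, C5-O4 forms and C5-N7 breaks. The class of this step gathers steps that start from one molecule, drawn from a public data set and recomputed at one level, in each of which, as here, a carbon-oxygen bond forms and a carbon-nitrogen bond breaks. For the class it counts which bonds change and which of them share an atom, nothing else in the molecule; no member has more than 10 non-hydrogen atoms. The reactant, `C[CH2:5][N+:7]([O-:4])=C(C)C`, is a nitrone: one neutral molecule that carries two formal charges. N7 bears the positive charge and has three neighbours: O4, C5 and an unlabelled carbon joined to it by a double bond. That unlabelled carbon carries two methyl groups. O4 bears the negative charge and is bonded to N7 alone. C5 is the methylene carbon of an ethyl group, with two hydrogens and a methyl group beside its single bond to N7. C5 is the atom shared by both changing bonds, and their other ends, O4 and N7, are bonded to each other. The bond that forms joins C5 to the negatively charged oxygen, and the bond that breaks parts it from the positively charged nitrogen. The product, `C[CH2:5][O:4][N:7]=C(C)C`, is an oxime ether of acetone, an isomer of the reactant with no formal charges. New in it is the C5-O4 bond: O4 now bears C5 and N7, each by a single bond, and N7 bears O4 and the double bond to carbon. The two barriers told here count from the minimum at the reactant end of the path; in this class one molecule passes through the saddle point; all at B3LYP-D3(BJ)/def2-SVP, geometries and harmonic frequencies too, as an ideal gas at 298.15 K and 1 atm. The Gibbs free energy of activation is the electronic barrier plus the changes in zero-point energy and thermal enthalpy, plus the entropy term, which is minus the temperature times the change in entropy. This step's barrier is 68.9 kcal/mol in electronic energy and 66.0 kcal/mol in free energy: a correction of -2.9 kcal/mol. Taken alone the entropy term amounts to -0.4 kcal/mol; with one molecule, translation is kept and rotation nearly so, and what changes is vibration. In the 137 steps counted for this class the median correction is -2.3 kcal/mol, four in five from -3.4 kcal/mol to -0.6 kcal/mol; this step's correction lies inside that range. For a further step of the class: its electronic barrier less 2.3 kcal/mol, margin 1.7 kcal/mol: enough in at least four of five counted steps. For this step the median correction gives 66.6 kcal/mol, the computed barrier 66.0 kcal/mol: a gap of 0.6 kcal/mol, inside the margin.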